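`O=[C:9]([CH:6]=[N+:4]=[N-:7])[CH2:2]CF>>[N:7]#[N:4].O=[C:9]=[CH:6][CH2:2]CF`

`O=[C:9]([CH:6]=[N+:4]=[N-:7])[CH2:2]CC1CCCC1>>[N:7]#[N:4].O=[C:9]=[CH:6][CH2:2]CC1CCCC1`

The pair shown is made of two reactions of a single class: each time, from left to right as drawn, a Wolff rearrangement.

The fluoro member and the cyclopentyl member share one reacting core: each has a single molecule on the left-hand side and two on the right-hand side. The left-hand molecule is an alpha-diazo ketone. Its carbonyl carbon C9 carries the oxygen and is bonded to C2, a methylene carbon, and to C6, the diazo carbon. C6 bears one hydrogen and is bonded to N4, which is bonded to N7; N4 has a formal positive charge and N7 a formal negative one. The right-hand side consists of dinitrogen, made up of N4 and N7, and a ketene, in which C9 carries the oxygen and C6 carries C2. C2-C6 is the new bond of the right-hand side. C2-C9 and C6-N4 are gone. C9-C6 rises to a double bond, and N4-N7, drawn double on the left, is drawn triple on the right. The changed group is the end of the chain: fluorine in the fluoro member, a cyclopentyl ring in the cyclopentyl member. On each side it stands on the unlabelled methylene carbon bonded to C2, one carbon away from an atom whose bonds change.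

The four reaction energies are electronic energies, computed for the gas phase; structures are not part of the comparison: reactants and products are those optimised at B3LYP-D3(BJ)/def2-SVP for both levels; two reaction energies within 1.0 kcal/mol of each other are too close to call; otherwise the more negative one is named as the lower; either member's reaction energy is a difference between the separate, relaxed molecules of the two sides: right-hand side less left-hand side.

For the reaction energy at M06-2X/def2-TZVP the calculation returns -32.2 kcal/mol for the fluoro member and -31.2 kcal/mol for the cyclopentyl member: too close to call, the difference being 1.0 kcal/mol.

The fluoro member's reaction energy at ωB97M-V/def2-TZVP amounts to -33.5 kcal/mol, the cyclopentyl member's to -32.4 kcal/mol; the fluoro member's reaction energy is the lower of the two, by 1.1 kcal/mol.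

Run the cyclopentyl member's reaction forwards and the fluoro member's backwards, on paper: the energy of that exchange is the cyclopentyl member's reaction energy less the fluoro member's.

On going from M06-2X/def2-TZVP to ωB97M-V/def2-TZVP the reaction energy of the fluoro member shifts by -1.3 kcal/mol, the one of the cyclopentyl member by -1.2 kcal/mol; that takes the difference from +1.0 kcal/mol to +1.1 kcal/mol: a change of 0.1 kcal/mol.

Within the class (135 counted pairs from 108 reactions), a reaction energy shifts by 1.4 kcal/mol in the median, a difference by 0.1 kcal/mol (sizes only); eight in ten differences change by 0.2 kcal/mol at most; a lower member can be named at M06-2X/def2-TZVP in 76 pairs: at ωB97M-V/def2-TZVP the same member is lower in 73, the other in none, and the call is too close in 3; the pairs counted for the class include this pair.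

In the case of one more pair from this class, the difference at ωB97M-V/def2-TZVP can be put equal to the one at M06-2X/def2-TZVP, a rule that is off by 0.2 kcal/mol or less eight times out of ten; in 73 of the 76 ranked pairs the lower member stays the same; for a single reaction energy the median shift is 1.4 kcal/mol: at least twice a difference's 0.1 kcal/mol; agreement between the two settings is counted; the accuracy of either level is a separate matter.

Carried over unchanged, this pair's difference would be off by 0.1 kcal/mol, within the 0.2 kcal/mol allowed; and a ranking is possible at ωB97M-V/def2-TZVP (the fluoro member lower) but not at M06-2X/def2-TZVP.

How often such an estimate holds was counted on some computed cases of the class; for further cases it may hold less often.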